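`CC/[N:5]=[C:9](\C)[N:1](C1CC1)[C:3](C)=O>>CC[N:5](/[C:9](C)=[N:1]/C1CC1)[C:3](C)=O`

`CC/[N:5]=[C:9](\C)[N:1](CC(=O)OC)[C:3](C)=O>>CC[N:5](/[C:9](C)=[N:1]/CC(=O)OC)[C:3](C)=O`

The two reactions drawn here belong to one class: read from left to right, each is a 1,3-shift of an acyl group between the two nitrogens of an amidine.

The two structures differ in the group on N1: a cyclopropyl ring in the cyclopropyl member, a (methoxycarbonyl)methyl group in the (methoxycarbonyl)methyl member. In the cyclopropyl member, a carbon of the three-membered ring is bonded directly to N1; in the (methoxycarbonyl)methyl member, a methylene carbon is bonded to N1 and carries a methyl ester group. All other atoms of the two reactants are the same. Each reactant is an acylated amidine: the central carbon C9 bears a methyl group, is single-bonded to N1 and double-bonded to N5, and N5 carries an ethyl group. N1 also bears an acetyl group through its carbonyl carbon C3, which gives N1 three carbon neighbours: C3, C9 and the attached atom of the varied group. In both reactions C3-N5 forms and C3-N1 breaks, which places the varied group on an atom of the breaking bond. Within the amidine unit, N1-C9 rises to a double bond and C9-N5 drops to a single bond. Each product has the ethyl and acetyl groups on N5, and the varied group on the imine nitrogen N1.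

Both levels use one set of geometries, optimised at B3LYP-D3(BJ)/def2-SVP; a gap is called only where it is larger than 1.0 kcal/mol; the two barriers have the same kind of zero: the reactant at its lowest located minimum; electronic energy and the gas phase apply to every barrier here.

At M06-2X/def2-TZVP the barrier is 34.1 kcal/mol for the cyclopropyl member and 32.5 kcal/mol for the (methoxycarbonyl)methyl member: the two lie 1.6 kcal/mol apart, and the (methoxycarbonyl)methyl member has the lower barrier.

For the cyclopropyl member the barrier at ωB97M-V/def2-TZVP is 32.7 kcal/mol, for the (methoxycarbonyl)methyl member it is 31.0 kcal/mol, a gap of 1.7 kcal/mol with the (methoxycarbonyl)methyl member as the lower.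

Going from M06-2X/def2-TZVP to ωB97M-V/def2-TZVP, the barrier of the cyclopropyl member moves by -1.4 kcal/mol, that of the (methoxycarbonyl)methyl member by -1.5 kcal/mol; with its sign, as the (methoxycarbonyl)methyl member's barrier less the cyclopropyl member's, the gap reads -1.6 kcal/mol and then -1.7 kcal/mol: a move of 0.1 kcal/mol.

For the 71 pairs counted in this class, which 64 reactions make up, 1.8 kcal/mol is the median size of a barrier's move and 0.2 kcal/mol that of a gap's; eight of ten gaps move by 0.6 kcal/mol or less; where the gap is called at M06-2X/def2-TZVP, in 47 pairs, the order holds at ωB97M-V/def2-TZVP in 45, turns in none and is too close to call in 2; this pair is one of those counted.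

Where a further pair of the class comes in, the gap at ωB97M-V/def2-TZVP is usually found within 0.6 kcal/mol of the gap at M06-2X/def2-TZVP; a barrier by itself moves by 1.8 kcal/mol in the median, at least twice as far as a gap (0.2 kcal/mol); what is counted is what the change of level does to a pair's gap, not the error of either level.

Worked on this pair: a move of 0.1 kcal/mol, within the allowance of 0.6 kcal/mol; the (methoxycarbonyl)methyl member has the lower barrier at M06-2X/def2-TZVP and at ωB97M-V/def2-TZVP alike: the order holds.

How often such an estimate holds was counted on some computed cases of the class; for further cases it may hold less often.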